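`Cl[C:2]#[N+:4][O-:3].O=[N+]([O-])/[CH:8]=[CH:7]/C1CC1`

Two bonds have to be made in this reaction: C2-C8 forms and O3-C7 forms. In the same step, C2-N4 drops from a triple to a double bond, and C8-C7 drops from a double to a single bond. One partner, `Cl[C:2]#[N+:4][O-:3]`, is an unbranched chain of four non-hydrogen atoms: the chlorine, C2, N4 and O3, in that order. As drawn, N4 carries a formal positive charge and O3 a formal negative charge, while C2 is bonded to the chlorine and to N4. The other partner, `O=[N+]([O-])/[CH:8]=[CH:7]/C1CC1`, is built around the double bond between C8 and C7, and its two substituents are drawn trans. C8 holds a nitro group, joined through the nitrogen, and one hydrogen. C7 holds a cyclopropyl group, a three-membered carbon ring joined through one of its carbons, and one hydrogen. C2 and O3 are the two ends of the chain around N4, and they are the atoms that meet C8 and C7 respectively. At the transition state, the reacting atoms form a ring of five atoms: C2, N4, O3, C7 and C8. The product, `O=[N+]([O-])[C@@H:8]1[C:2](Cl)=[N:4][O:3][C@H:7]1C1CC1`, contains these atoms as a five-membered ring with one nitrogen and one oxygen side by side. In that ring, C2 keeps the chlorine and is double-bonded to N4, and N4 is singly bonded to O3. C8 now stands between C2 and C7, still holding the nitro group and its hydrogen. C7 stands between C8 and O3, still holding the cyclopropyl group and its hydrogen. The nitro group therefore ends up on the ring carbon next to the chlorine-bearing carbon, and the cyclopropyl group on the ring carbon next to the ring oxygen. Both C8 and C7 are drawn as stereocentres in the product.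

For this reaction's class there is a card, counted over 40 reactions that we computed ourselves; as drawn, each is a 1,3-dipolar cycloaddition of a nitrile oxide to an alkene, and each has a path that joins its two ends; all of them pair a nitrile oxide with an (E)-1,2-disubstituted alkene, and have 10 to 12 non-hydrogen atoms in all. A barrier counts from the separated molecules; all energies are electronic, at ωB97M-V/def2-TZVP//B3LYP-D3(BJ)/def2-SVP in the gas phase. Eight of ten barriers of the card lie between 8.7 kcal/mol and 15.9 kcal/mol; the median is 12.3 kcal/mol. How far such an estimate carries, the members show: left out in turn and given the median of the others, they are missed by 3.2 kcal/mol on the mean; for 22% of them the estimate lies within two kcal/mol. The card's estimate for this reaction, made without it, comes to 12.8 kcal/mol. The barrier from the calculation itself is 8.7 kcal/mol. Against the card's middle eight tenths this barrier lies at the span's lower edge. At 4.1 kcal/mol too high, the estimate's miss is larger than the card's mean error of 3.2 kcal/mol. At the saddle point, C2-C8 measures 2.09 Å to 2.25 Å in eight of ten of the card's reactions, 2.19 Å by the card's estimate and 2.25 Å in the calculation; O3-C7 measures 2.24 Å to 2.38 Å in eight of ten of the card's reactions, 2.31 Å by the card's estimate and 2.33 Å in the calculation. Judged by how far the bond changes have come, the transition state is early.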